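Let us start from what sits on the reacting atoms in `CN(C)C(=O)[C:2]#[N+:8][S-:1].CC(C)(C)[C:5]#[CH:6]>>CN(C)C(=O)[c:2]1[n:8][s:1][cH:6][c:5]1C(C)(C)C`. C2 carries the dimethylamide group through its carbonyl carbon. Its neighbour N8 bears a formal positive charge, and the terminal S1 bears a formal negative charge. On the other partner, C5 carries the tert-butyl group and C6 carries a hydrogen. As drawn, from left to right, this step is a 1,3-dipolar cycloaddition of a nitrile sulfide to an alkyne. Two bonds form: C2-C5 and S1-C6. The product is drawn with a five-membered ring.

Now, what do we write on the board as the barrier of this step? How high is the climb, and how does that number move when we change the kind of energy? And what happens when we keep the geometries and change the method?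

We begin by fixing our convention: barriers are counted from the separated molecules; unless something else is named they are given in electronic energy, in the gas phase, at ωB97M-V/def2-TZVP//B3LYP-D3(BJ)/def2-SVP. On that footing the calculation gives a barrier in electronic energy above the separated molecules at ωB97M-V/def2-TZVP//B3LYP-D3(BJ)/def2-SVP in the gas phase that comes to 11.6 kcal/mol.

Let us walk through the kinds of energy, starting from that bare figure. With the zero-point term included, we write down a barrier in electronic energy with zero-point energy above the separated molecules at ωB97M-V/def2-TZVP//B3LYP-D3(BJ)/def2-SVP in the gas phase that comes to 12.4 kcal/mol. As a shift, going from electronic energy to electronic energy with zero-point energy at B3LYP-D3(BJ)/def2-SVP in the gas phase moves the barrier, counted from the separated molecules, by 0.8 kcal/mol, which counts as about the same. Enthalpy comes next, with a barrier in enthalpy above the separated molecules at ωB97M-V/def2-TZVP//B3LYP-D3(BJ)/def2-SVP in the gas phase that comes to 12.1 kcal/mol. Again as a shift, going from electronic energy to enthalpy at B3LYP-D3(BJ)/def2-SVP in the gas phase moves the barrier, counted from the separated molecules, by 0.5 kcal/mol, which counts as about the same.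

The free energy of activation is the free-energy difference between the transition state and the separated reactants in their standard state, the quantity that enters the rate constant of transition state theory.

For this saddle point we have, as computed, a barrier in free energy (harmonic, 1 atm) above the separated molecules at ωB97M-V/def2-TZVP//B3LYP-D3(BJ)/def2-SVP in the gas phase that comes to 24.9 kcal/mol. On the board, going from electronic energy to free energy (harmonic, 1 atm) at B3LYP-D3(BJ)/def2-SVP in the gas phase raises the barrier, counted from the separated molecules, by 13.3 kcal/mol. Treating the low modes differently, we arrive at a barrier in free energy (low modes after Grimme, 1 atm) above the separated molecules at ωB97M-V/def2-TZVP//B3LYP-D3(BJ)/def2-SVP in the gas phase that comes to 25.7 kcal/mol. Here going from electronic energy to free energy (low modes after Grimme, 1 atm) at B3LYP-D3(BJ)/def2-SVP in the gas phase raises the barrier, counted from the separated molecules, by 14.1 kcal/mol.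

Now we change the standard state. The harmonic treatment then stands at a barrier in free energy (harmonic, 1 M) above the separated molecules at ωB97M-V/def2-TZVP//B3LYP-D3(BJ)/def2-SVP in the gas phase that comes to 23.0 kcal/mol. The low-mode treatment stands at a barrier in free energy (low modes after Grimme, 1 M) above the separated molecules at ωB97M-V/def2-TZVP//B3LYP-D3(BJ)/def2-SVP in the gas phase that comes to 23.8 kcal/mol. In shift form, going from electronic energy to free energy (low modes after Grimme, 1 M) at B3LYP-D3(BJ)/def2-SVP in the gas phase raises the barrier, counted from the separated molecules, by 12.2 kcal/mol.

Next we hold the structures still and change the method. In the calculation, keeping the structures of the saddle point and of the minima on both sides as B3LYP-D3(BJ)/def2-SVP gave them, the barrier in electronic energy above the separated molecules in the gas phase is 8.1 kcal/mol at B3LYP-D3(BJ)/def2-SVP, 18.3 kcal/mol at B3LYP/6-31G(d), 11.2 kcal/mol at ωB97X-D/def2-SVP and 11.6 kcal/mol at ωB97M-V/def2-TZVP. Taking the first of the other methods, going from B3LYP-D3(BJ)/def2-SVP to B3LYP/6-31G(d)//B3LYP-D3(BJ)/def2-SVP, in electronic energy in the gas phase, raises the barrier, counted from the separated molecules, by 10.1 kcal/mol. Taking the second, going from B3LYP-D3(BJ)/def2-SVP to ωB97X-D/def2-SVP//B3LYP-D3(BJ)/def2-SVP, in electronic energy in the gas phase, raises the barrier, counted from the separated molecules, by 3.0 kcal/mol.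

Where does the step lead? The path ends in a reaction energy of -81.5 kcal/mol in electronic energy between the minima at the two ends of the path at ωB97M-V/def2-TZVP//B3LYP-D3(BJ)/def2-SVP in the gas phase. We also note a reaction energy of -72.4 kcal/mol in electronic energy between the minima at the two ends of the path at B3LYP-D3(BJ)/def2-SVP in the gas phase.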